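`CCC[C@H:8]([C:5](C)=[O:9])[SiH:4](C)C>>CCC/[CH:8]=[C:5](/C)[O:9][SiH:4](C)C`

`C[C:5](=[O:9])[C@H:8](c1ccoc1)[SiH:4](C)C>>C/[C:5]([O:9][SiH:4](C)C)=[CH:8]/c1ccoc1`

The pair shown is made of two reactions of a single class: from left to right as drawn, a 1,3-shift of a silyl group from carbon to oxygen each time.

The one group that differs is the group on C8: a propyl group in the propyl member, a 3-furyl group in the 3-furyl member. On the left-hand side of each reaction stands a ketone: C5 carries a methyl group and a double bond to O9, and its neighbour C8 carries one hydrogen, the varied group and the dimethylsilyl silicon Si4. C8 is a stereocentre there. On the right-hand side of each stands a silyl enol ether, in which O9 links C5 to Si4. The right-hand side has the new bond Si4-O9, and Si4-C8 is lost. C8-C5 rises to a double bond and C5-O9 drops to a single bond. These changes are the same in both members. The propyl group is an open chain of three carbons, attached to C8 through its methylene end; the 3-furyl group is a ring of five atoms, four carbons and one oxygen, attached to C8 through a ring carbon separated from the ring oxygen by one further ring carbon. The varied group sits directly on C8, an atom whose bonds change, on the left-hand side and on the right-hand side alike.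

What is compared throughout is the reaction energy at B3LYP-D3(BJ)/def2-SVP in the gas phase; both reaction energies are defined alike: the difference between the reactant and the product, each at its lowest located minimum, with the left-hand side subtracted; lower means more negative or less positive, and a lower member is named only where the two differ by more than 1.0 kcal/mol; reactants and products keep the structures optimised at B3LYP-D3(BJ)/def2-SVP, where their harmonic frequencies are computed as well; in the free energies the temperature is 298.15 K and each molecule is an ideal gas at 1 atm.

In electronic energy, -8.8 kcal/mol is computed as the reaction energy of the propyl member, -11.3 kcal/mol as that of the 3-furyl member: a difference of 2.5 kcal/mol, and the 3-furyl member lies lower.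

The reaction energies in free energy are -8.9 kcal/mol (the propyl member) and -11.7 kcal/mol (the 3-furyl member): the 3-furyl member is lower in reaction energy by 2.8 kcal/mol.

Run the 3-furyl member's reaction forwards and the propyl member's backwards, on paper: the energy of that exchange is the 3-furyl member's reaction energy less the propyl member's.

On going from electronic energy to free energy the reaction energy of the propyl member shifts by -0.1 kcal/mol, the one of the 3-furyl member by -0.4 kcal/mol; that takes the difference from -2.5 kcal/mol to -2.8 kcal/mol: a change of 0.3 kcal/mol.

From 185 reactions of this class 196 pairs were formed and counted: one reaction energy shifts by 0.5 kcal/mol and a pair's difference by 0.6 kcal/mol (median sizes); in eight pairs out of ten the difference changes by 1.2 kcal/mol at most; a lower member is named in electronic energy in 145 pairs; in free energy that member stays lower in 136, gives way in none, and the call is too close in 9; this pair was itself counted.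

Looking ahead to the next pair of this class, the difference in free energy can be put equal to the one in electronic energy, a rule that is off by 1.2 kcal/mol or less eight times out of ten; the lower member stays the lower in 136 of 145 pairs that can be ranked; here the difference is no steadier than a single reaction energy, whose median shift is 0.5 kcal/mol against 0.6 kcal/mol; the counts compare one setting with the other and give no verdict on the harmonic treatment.

The rule, applied to this pair, misses by 0.3 kcal/mol, within the 1.2 kcal/mol allowed; the 3-furyl member stays the lower member, in electronic energy and in free energy.

How often such an estimate holds was counted on some computed cases of the class; for further cases it may hold less often.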